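`C[C@:8]1([CH:6]=O)[CH:7]=[CH:9][CH:1]=[C:2]1c1ccoc1`

Note to self, reading the groups off the drawing: C8 carries a methyl group and a formyl group, and its ring neighbour C2 carries a furan ring. The step as drawn: `C[C@:8]1([CH:6]=O)[CH:7]=[CH:9][CH:1]=[C:2]1c1ccoc1>>C[C:8]1=[C:2](c2ccoc2)[CH:1]=[CH:9][C@@H:7]1[CH:6]=O`. The step drawn here, read from left to right, is a [1,5]-sigmatropic shift of an acyl group around a cyclopentadiene ring.

The ring of the reactant has five carbons. Going round it: C8, C7, C9, C1, C2, and back to C8. C8 is the one saturated ring carbon, and it is quaternary, with four carbon neighbours: the methyl carbon, the formyl carbon C6, C7 and C2. It is also the stereocentre of the reactant. C7-C9 and C1-C2 are the two ring double bonds, and C9-C1 is the single bond between them. C7, C9 and C1 each bear one hydrogen. C2 bears the furan ring, attached through a beta carbon of the furan, so the furan oxygen sits two bonds away from that attachment point.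

C6-C8 breaks and C6-C7 forms. C8 and C7 are direct ring neighbours, so the formyl group crosses one ring bond, and C6 keeps its oxygen and its hydrogen as drawn. In the same step, C7-C9 drops to a single bond, C1-C2 drops to a single bond, C9-C1 rises to a double bond and C8-C2 rises to a double bond. The bonds inside the furan ring and the bond from C8 to its methyl group stay as drawn.

What is new in the product `C[C:8]1=[C:2](c2ccoc2)[CH:1]=[CH:9][C@@H:7]1[CH:6]=O`: C7 is now the saturated ring carbon and the stereocentre, bearing the formyl group and a hydrogen, and C8, with its methyl group, is double-bonded to C2, which bears the furan ring.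

On geometries from B3LYP-D3(BJ)/def2-SVP throughout: electronic energies in the gas phase, with barriers from the reactant at its lowest located minimum. +1.3 kcal/mol: by so much this step's barrier moves from B3LYP/def2-SVP, 15.2 kcal/mol, to B3LYP-D3(BJ)/def2-SVP, 16.5 kcal/mol. The 136 steps of its class computed alike show +0.4 kcal/mol in the median for that change, eight of ten between -0.3 kcal/mol and +1.2 kcal/mol: this step lies over the upper end of that span. A small median move, +0.4 kcal/mol: what counts on a next step of this class computed alike is the allowance, 0.8 kcal/mol around the barrier at B3LYP/def2-SVP with the median added: it held in eight of ten or more of these steps. On this step itself 15.2 kcal/mol with the median added gives 15.6 kcal/mol, 0.9 kcal/mol from the 16.5 kcal/mol at B3LYP-D3(BJ)/def2-SVP: outside that allowance; with nothing added the two barriers lie 1.3 kcal/mol apart; this step is itself among the 136 steps counted.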